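`CC(=O)[N-:6]/[N+:3](C)=[N:1]/C.C[CH:8]=[CH2:4]`

An acetyl group sits on N6 of the azimine, a methyl group on its middle atom N3 and another on N1, while propene carries a methyl group on C8 and two hydrogens on C4, as drawn in `CC(=O)[N-:6]/[N+:3](C)=[N:1]/C.C[CH:8]=[CH2:4]>>CC(=O)[N:6]1[N:3](C)[N:1](C)[C@H:8](C)[CH2:4]1`. The step drawn here, read from left to right, is a 1,3-dipolar cycloaddition of an azimine to an alkene. The azimine is a chain of three nitrogen atoms: N6 bears the formal negative charge and is joined by a single bond to N3, which bears the formal positive charge and is joined by a double bond to N1. Propene contributes the double bond C8-C4. Two bonds form: N1-C8 joins the methyl-bearing nitrogen end to the methyl-bearing alkene carbon, and N6-C4 joins the acetyl-bearing nitrogen end to the methylene end. N1-N3 drops to a single bond, and C8-C4 drops to a single bond. The product carries no formal charges and contains a five-membered ring of N6, N3, N1, C8 and C4, with single bonds all round. C8 is a stereocentre in the product, drawn as one configuration. Every barrier here is an electronic energy at B3LYP-D3(BJ)/def2-SVP; no structure was relaxed in a solvent model: each such model acts on the gas-phase geometries as they are; each barrier stands above the separated molecules. The transition state computed for this step is the endo one. This step's barrier stands at 7.7 kcal/mol in the gas phase and at 9.6 kcal/mol in a conductor-like polarizable continuum model of toluene: the change of medium shifts the barrier by +1.9 kcal/mol. Among the steps counted for the class, 203 in all, the barrier shifts by a median of +2.3 kcal/mol, in eight of ten steps by +1.0 kcal/mol to +3.5 kcal/mol; this step, itself counted, lies within that span. As for a further step of this class, add 2.3 kcal/mol to the value in the gas phase, and the result estimates that step's barrier in the conductor-like model of toluene, plus or minus 1.3 kcal/mol, the span's greatest distance from the median; the margin is on the shift alone, not on how true the continuum model is; more than half of the median shift is margin here (1.3 kcal/mol of 2.3 kcal/mol): the direction carries to a further step, the size much less so. On the present step 7.7 kcal/mol plus 2.3 kcal/mol comes out at 10.0 kcal/mol; computed in the conductor-like model of toluene, the barrier is 9.6 kcal/mol; the gap, 0.4 kcal/mol, lies inside the margin; the barrier in the gas phase, left as it is, lies 1.9 kcal/mol from the value computed in the conductor-like model of toluene. On the same geometries the more reliable ωB97M-V/def2-TZVP gives this step a gas-phase barrier of 15.3 kcal/mol.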